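Which bonds have to change in `C[C@@H:9](c1ncco1)[OH:5].C/[CH:4]=[N:8]/C>>C[C:9](c1ncco1)=[O:5].C[CH2:4][NH:8]C`, and what barrier does this step have?

The step drawn here, read from left to right, is an uncatalysed transfer of two hydrogens from an alcohol to an imine.

H9-C4 and H5-N8 must form; H9-C9 and O5-H5 must break. The alcohol `C[C@H:9]([OH:5])c1ncco1` supplies both hydrogens: H9 stands on C9 and H5 on O5. Besides H9 and O5, C9 carries a methyl group and an oxazole ring, attached through the ring carbon between the ring oxygen and the ring nitrogen, and C9 is drawn as a stereocentre. The imine `C/[CH:4]=[N:8]/C` receives the two hydrogens. Its C4 carries a methyl group and one hydrogen, its N8 carries a methyl group, and the double bond between them is drawn E. C9-O5 rises to a double bond and C4-N8 drops to a single bond. New in the ketone `C[C:9](=[O:5])c1ncco1` is the carbonyl group at C9, which now bears no hydrogen and is no stereocentre. New in the amine `C[CH2:4][NH:8]C` are a methylene carbon at C4, which holds the former H9, and a nitrogen N8 that holds H5.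

Both barriers are electronic energies in the gas phase, counted from the separated molecules, on geometries from B3LYP-D3(BJ)/def2-SVP. Between M06-2X/def2-TZVP and ωB97M-V/def2-TZVP this step's barrier moves by -0.1 kcal/mol: from 29.3 kcal/mol to 29.2 kcal/mol. Eight of ten of the 92 steps of its class computed alike show a move between -0.6 kcal/mol and +0.2 kcal/mol, with a median of -0.2 kcal/mol: this step lies inside that span. In the median the class hardly moves, by -0.2 kcal/mol: what matters is the allowance; for a next step computed alike expect the barrier at ωB97M-V/def2-TZVP within 0.4 kcal/mol of its barrier at M06-2X/def2-TZVP plus the class's median: eight of ten or more of the counted steps lay inside. Taken as it is, this step's barrier at M06-2X/def2-TZVP misses the one at ωB97M-V/def2-TZVP by 0.1 kcal/mol; the class's median added gives a sum of 29.1 kcal/mol, 0.1 kcal/mol away: within the allowance. This step is itself among the 92 steps counted.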